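`C[Si](C)(C)O[CH2:9][C:4][O:5]C`

H9-C4 forms and H9-C9 breaks in this reaction as drawn: `C[Si](C)(C)O[CH2:9][C:4][O:5]C>>C[Si](C)(C)O/[CH:9]=[CH:4]\[O:5]C`. As drawn, from left to right, this step is a 1,2-shift of hydrogen in a singlet carbene.

What is the reactant? Its two reacting carbons are C9 and C4, joined by a single bond. C4 is the carbene carbon: as drawn it has two neighbours, C9 and O5, and it carries no hydrogen. O5 bears a methyl group, and the two make up a methoxy group on C4.

What sits on C9? It has four neighbours: C4, H9, a second hydrogen that carries no label, and an oxygen. That oxygen leads on to a silicon atom with three methyl groups, a trimethylsilyl group. The reactant is therefore a silyl ether at one end and a methoxy carbene at the other.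

Which atoms stay out of the change? The unnamed hydrogen stays on C9, and the oxygen of the silyl ether stays there too. The methyl group stays on O5. The silicon atom keeps its oxygen and its three methyl groups in both structures.

Which bonds change? H9-C9 breaks and H9-C4 forms: H9 is bonded to C9 in the reactant and to C4 in the product. C9-C4 rises to a double bond.

What is new in the product? It has the new double bond between C9 and C4, and C4 now bears the former H9 beside O5. As drawn, the two oxygens stand on the same side of that double bond.

In this class one molecule passes through the saddle point; level, geometries and harmonic frequencies: B3LYP-D3(BJ)/def2-SVP, gas phase; both barriers count from the reactant at its lowest located minimum. Zero-point energy is what a molecule's vibrations keep at absolute zero; a barrier takes in its change from starting point to saddle point. The barrier goes from 14.5 kcal/mol in electronic energy to 12.4 kcal/mol with zero-point energy: by -2.1 kcal/mol. 117 reactions of the class are counted: their median correction is -2.0 kcal/mol, and four of five run from -2.6 kcal/mol to -1.6 kcal/mol. For a further reaction of the class: its electronic barrier less 2.0 kcal/mol, margin 0.6 kcal/mol: enough in at least four of five counted reactions. For this reaction the median correction gives 12.5 kcal/mol, the computed barrier 12.4 kcal/mol: a gap of 0.1 kcal/mol, inside the margin.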